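The bond to be made in `C/[CH:8]=[CH:5]/[N-:6][N+:3]#[C:9]c1ccco1>>C[C@H:8]1[CH:5]=[N:6][N:3]=[C:9]1c1ccco1` is C9-C8, which joins the carbon bearing the furan ring to the carbon bearing the methyl group. No drawn bond breaks outright. In the open chain a double bond joins C5 and C8, a triple bond joins N3 and C9, N6 carries a formal negative charge and N3 a formal positive one. The drawn product carries neither charge. As drawn, N6-C5 rises to a double bond and C5-C8 drops to a single bond, while C9-N3 goes from a triple bond to a double bond. The new bond closes a ring of five atoms: C9, C8, C5, N6 and N3.

As drawn, from left to right, this step is a 1,5-electrocyclisation of an N-vinyl nitrile imine.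

The structures leave the energies open. How high is the saddle point between the open chain and the ring? How far does that number differ from one level of theory to another? And how much energy lies between the two ends of the path?

The saddle point and the minima on both sides were optimised at B3LYP-D3(BJ)/def2-SVP in the gas phase, and every other level named below is a single point on those geometries. Unless something else is named, an energy here is an electronic energy at B3LYP-D3(BJ)/def2-SVP in the gas phase and a barrier is counted from the minimum at the reactant end of the path.

The shifts come ahead of the barriers themselves. In electronic energy in the gas phase, the change from B3LYP-D3(BJ)/def2-SVP to PBE0-D3(BJ)/def2-SVP//B3LYP-D3(BJ)/def2-SVP moves the barrier, counted from the minimum at the reactant end of the path, by 0.1 kcal/mol: the two values count as about the same. Then the basis set changes as well, and in electronic energy in the gas phase, the change from B3LYP-D3(BJ)/def2-SVP to PBE0-D3(BJ)/def2-TZVP//B3LYP-D3(BJ)/def2-SVP lowers the barrier, counted from the minimum at the reactant end of the path, by 2.0 kcal/mol.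

Now the barriers. The geometry's own level, the reference for both shifts, assigns the step a 15.9 kcal/mol barrier above the minimum at the reactant end of the path, in electronic energy at B3LYP-D3(BJ)/def2-SVP in the gas phase. With the first of the single-point levels, the same saddle point carries a 15.8 kcal/mol barrier above the minimum at the reactant end of the path, in electronic energy at PBE0-D3(BJ)/def2-SVP//B3LYP-D3(BJ)/def2-SVP in the gas phase. The second assigns the step a 13.9 kcal/mol barrier above the minimum at the reactant end of the path, in electronic energy at PBE0-D3(BJ)/def2-TZVP//B3LYP-D3(BJ)/def2-SVP in the gas phase. One single-point level remains, and there the step has a 14.9 kcal/mol barrier above the minimum at the reactant end of the path, in electronic energy at B3LYP/6-31G(d)//B3LYP-D3(BJ)/def2-SVP in the gas phase.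

The last question concerns the open chain and the closed ring, taken on the same four levels. Between these two structures the geometry's own level places a -37.9 kcal/mol reaction energy between the minima at the two ends of the path, in electronic energy at B3LYP-D3(BJ)/def2-SVP in the gas phase. The first single-point level places a -42.5 kcal/mol reaction energy between the minima at the two ends of the path, in electronic energy at PBE0-D3(BJ)/def2-SVP//B3LYP-D3(BJ)/def2-SVP in the gas phase. The second places a -43.6 kcal/mol reaction energy between the minima at the two ends of the path, in electronic energy at PBE0-D3(BJ)/def2-TZVP//B3LYP-D3(BJ)/def2-SVP in the gas phase. The remaining level places a -39.4 kcal/mol reaction energy between the minima at the two ends of the path, in electronic energy at B3LYP/6-31G(d)//B3LYP-D3(BJ)/def2-SVP in the gas phase.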